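The forecaster thought at once of a formyl carbon handed from one end of a three-carbon frame to the other. What do the drawn structures themselves say? The reactant is `C/[CH:9]=[C:1](\N)[CH2:4][CH:5]=O` and the product is `C[CH:9]([CH:5]=O)[C:1](N)=[CH2:4]`. C5 carries the aldehyde oxygen, and C1 carries the amino group. C4-C5 breaks and C5-C9 forms. C4-C1 rises to a double bond, and C1-C9 drops to a single bond. The reacting atoms C1, C4, C5 and C9 make a ring of four atoms at the saddle point.

What would have to be known to guess the height of the climb? The forecaster reasoned that the amino group would push electron density toward the two outer carbons of the frame and that the aldehyde group would leave the migrating carbon poor in electrons. It reasoned that such a polar transition state should cost less than the same shift in a bare hydrocarbon. The forecaster held that a small ring with one carbon bridging two centres would still be awkward, so it expected the cost to stay considerable.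

What of the geometry? The forecaster pictured the migrating carbon over the middle of the frame, so it expected both partial bonds to be stretched well beyond ordinary single bonds. The forecaster judged the product, with its terminal methylene, to be somewhat less stable than the reactant, and it expected the forming bond to be a little shorter than the breaking one. Its guess for the position of the transition state was central.

How long are the two partial bonds? The calculation gives 1.84 Å for C5-C9 and 1.85 Å for C4-C5 at the transition state. How much bonding do these lengths carry? A convention is needed before that question has an answer: bond orders are Wiberg bond orders in the IAO basis and charges are IAO charges, at B3LYP-D3(BJ)/def2-SVP on the data set's geometries. The calculation then gives a bond order of 0.59 for C5-C9 at the transition state and a bond order of 0.60 for C4-C5. On how far each has come: C5-C9 has made 61% of its change in bond order, and C4-C5 has made 40% of its change in bond order. The frame shows a bond order of 1.17 for C4-C1 and a bond order of 1.15 for C1-C9. Is the migrating carbon polarised against its two neighbours? The calculation finds C5 with a charge of 0.23 e, beside C4 with a charge of -0.39 e and C9 with a charge of -0.22 e.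

Now the energies, and the convention comes before them: the level is B3LYP-D3/TZVP in the gas phase and the energies are given in electronic energy, unless something else is named; a barrier is counted from the reactant as the data set optimised it on its own. The energies are the RGD1 data set's own, at B3LYP-D3/TZVP; the set assigned the saddle point to this reaction with a trained classifier and reports no path followed from it at a DFT level; bond orders and charges are ours, at B3LYP-D3(BJ)/def2-SVP on the data set's geometries. For the forward direction the calculation gives a barrier of 48.2 kcal/mol in electronic energy at B3LYP-D3/TZVP in the gas phase (above the reactant as the data set optimised it on its own). Between the two sides it gives a reaction energy of 0.9 kcal/mol in electronic energy at B3LYP-D3/TZVP in the gas phase (between the molecules of the two sides, each as the data set optimised it on its own). For the way back it gives a reverse barrier of 47.4 kcal/mol in electronic energy at B3LYP-D3/TZVP in the gas phase (above the product as the data set optimised it on its own).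

What became of each guess? On the forming bond: the blind forecast of 2.15 Å for C5-C9 at the transition state came out 0.31 Å too long. On the breaking bond: the forecast of 2.22 Å for C4-C5 came out 0.37 Å too long. On the position of the saddle point: the blind forecast that the transition state would be central holds: the saddle point is central. On the height of the climb: the blind forecast of 38.0 kcal/mol for the barrier in electronic energy at B3LYP-D3/TZVP in the gas phase (above the reactant as the data set optimised it on its own) came out 10.2 kcal/mol too low.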